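Start with what sits on the reacting atoms, and keep this drawing in front of you: `[cH:7]1[cH:3][n:2][n:4][cH:9][n:8]1.CC(=O)[C:6](C)=[CH2:1]>>CC(=O)[C@@:6]1(C)[C@@H:3]2[CH:7]=[N:8][C@@H:9]([N:4]=[N:2]2)[CH2:1]1`. On the left you have the ring `[cH:7]1[cH:3][n:2][n:4][cH:9][n:8]1`, six atoms with three nitrogens among them. Take C9: it carries one hydrogen and stands between N4 and N8. C3 also carries one hydrogen, and its neighbours are N2 and C7. N2 and N4 are bonded to each other, so the chain C3, N2, N4, C9 runs along one side of the ring, and C7 and N8 make up the other side. Now the second partner, `[CH2:1]=[C:6](C)C(C)=O`. Its double bond joins C1 and C6. C1 is a bare methylene end. C6 carries a methyl group and an acetyl group, so the ketone stands right next to a reacting carbon.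

What does the drawing tell you must change? Two new bonds form, C3-C6 and C9-C1, and they tie the two ends of the chain to the two alkene carbons. C6-C1 drops to a single bond. On the right of the drawing, N2 and N4 stand joined by a double bond in a bridge, and C7 and N8 share a double bond.

As drawn, from left to right, this step is a Diels-Alder reaction of an azine with an alkene.

What would you look for from these structures alone? Follow a forecaster who had only the drawings to go on. The forecaster thought the ring electron-poor. It argued that the ketone would drain electron density from the alkene as well. The forecaster reasoned that two such partners would be a poor match, and it expected a barrier on the high side. And the two new bonds? The forecaster judged C9 the most electron-deficient carbon of the ring, since it stands between two nitrogens. It mistook C1 for the alkene carbon most able to donate, though C1, as the β carbon of an enone, is the electrophilic end. C6 was thought to be slower to bond, since it would become a quaternary centre. Thus C9-C1 should change before C3-C6. The forecaster expected one stage with one transition state, and it pictured that transition state roughly midway along the path.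

Now turn to the calculation. For everything below, unless something else is named, an energy here is an electronic energy at B3LYP-D3(BJ)/def2-SVP in the gas phase, and a barrier is counted from the complex of the two partners. Bond orders are Wiberg bond orders in the IAO basis.

How high is the top of the path? The calculation finds a barrier of 23.3 kcal/mol in electronic energy above the complex of the two partners at B3LYP-D3(BJ)/def2-SVP in the gas phase. Beside that value stands a barrier of 24.9 kcal/mol in electronic energy above the complex of the two partners at ωB97M-V/def2-TZVP//B3LYP-D3(BJ)/def2-SVP in the gas phase. The blind forecast of 24.0 kcal/mol for the barrier in electronic energy above the complex of the two partners at B3LYP-D3(BJ)/def2-SVP in the gas phase came out 0.7 kcal/mol too high, which counts as a hit.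

Where on the path does that top lie? The transition state comes at 52% of the stretch of the path in which the bonds change. Stop there and look at the molecule: you want the two forming bonds, C3-C6 and C9-C1, each with its length and its bond order. 52% into the stretch of the path in which the bonds change, the electronic energy at B3LYP-D3(BJ)/def2-SVP in the gas phase stands at 23.3 kcal/mol above the complex of the two partners; C3-C6 is 2.26 Å long (bond order 0.32), C9-C1 is 2.00 Å long (0.48). On the position of this saddle point, the blind forecast that the transition state would be central holds: judged by how far the bond changes have come, the transition state is central.

Do the two bonds change together, or one after the other? The forecast that C9-C1 would change before C3-C6 along the path has the numbers leaning in its favour: they put C9-C1 ahead, though not by enough on every measure for a firm call. Then the form of the whole path: the forecast that the path would run in one stage holds: the path runs in one stage.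

Now go on past the top and look at the same two bonds once more, at the last point we will take.

99% into the stretch of the path in which the bonds change, the electronic energy at B3LYP-D3(BJ)/def2-SVP in the gas phase stands at 2.1 kcal/mol above the complex of the two partners; C3-C6 is 1.73 Å long (bond order 0.82), C9-C1 is 1.58 Å long (0.93). Note that at 99% of that stretch the path is not yet at its end: the energy there lies 4.2 kcal/mol above the minimum at the product end of the path. Across the whole step you have a reaction energy in electronic energy between the minima at the two ends of the path at B3LYP-D3(BJ)/def2-SVP in the gas phase that comes to -2.1 kcal/mol. For steps of this kind the more reliable ωB97M-V/def2-TZVP puts the reaction energy about 6 kcal/mol lower than B3LYP-D3(BJ)/def2-SVP does, which would make it about -8 kcal/mol for this step.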